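`CC(C)[C:7]#[N+:8][O-:1].FC(F)(F)[C:6]#[CH:5]>>CC(C)[c:7]1[n:8][o:1][cH:5][c:6]1C(F)(F)F`

`CC(C)[C:7]#[N+:8][O-:1].CO[C:6]#[CH:5]>>CO[c:6]1[c:7](C(C)C)[n:8][o:1][cH:5]1`

Read from left to right, both reactions drawn here are of one class: each is a 1,3-dipolar cycloaddition of a nitrile oxide to an alkyne.

The single change between the two structures lies on C6 of the alkyne: the trifluoromethyl member carries a trifluoromethyl group there, and the methoxy member carries a methoxy group, bound to C6 through its oxygen. The nitrile oxide is the same molecule in both reactions, with an isopropyl group on C7, a triple bond C7-N8, and N8 joined to O1; N8 bears a formal positive charge and O1 a formal negative charge. Each alkyne is terminal, with a hydrogen on C5 and a triple bond C6-C5. In both members two bonds form, C7-C6 and O1-C5, and no bond breaks as drawn. C7-N8 and C6-C5, triple in the reactants, stand as ring bonds in the products. The varied group sits directly on a reacting atom: C6 is one end of the new bond C7-C6, and its neighbour C5 is one end of the new bond O1-C5. Each product is a neutral isoxazole, a five-membered ring of O1, N8, C7, C6 and C5, with the isopropyl group on C7, the varied group on C6 and the hydrogen on C5.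

Gaps of 1.0 kcal/mol or less are left uncalled; both members' barriers are counted from the separated molecules; all barriers here are electronic energies from one level, B3LYP-D3(BJ)/def2-SVP; no structure is optimised anew in the solvent model: the geometries are the gas-phase ones. The trifluoromethyl member's barrier stands at 4.7 kcal/mol and the methoxy member's at 9.8 kcal/mol in the gas phase, a gap of 5.1 kcal/mol with the trifluoromethyl member as the lower. In a conductor-like polarizable continuum model of toluene one finds a barrier of 6.4 kcal/mol for the trifluoromethyl member and of 11.5 kcal/mol for the methoxy member; the trifluoromethyl member's is the lower by 5.1 kcal/mol. With the change of medium the trifluoromethyl member's barrier moves by +1.7 kcal/mol and the methoxy member's by +1.7 kcal/mol: taken as the methoxy member's barrier less the trifluoromethyl member's, the gap is +5.1 kcal/mol before the change and after, the same to the tenth. For the 182 pairs counted in this class, which 139 reactions make up, barriers move by 1.1 kcal/mol in the median, gaps by 0.2 kcal/mol, each taken without its sign; in eight of ten pairs the gap moves by 0.5 kcal/mol at most; the order that is called in the gas phase, in 99 pairs, stands in the conductor-like model of toluene in 92, is turned round in none and is too close to call in 7; the count takes in this pair too. Where a further pair of the class comes in, the gap in the gas phase carries over to the conductor-like model of toluene as it is, within 0.5 kcal/mol in eight cases of ten; a barrier by itself moves by 1.1 kcal/mol in the median, at least twice as far as a gap (0.2 kcal/mol); these numbers leave aside how near the continuum model comes to the truth. Here the gap moves by 0.0 kcal/mol, which is within the allowance of 0.5 kcal/mol; the trifluoromethyl member has the lower barrier in the gas phase and in the conductor-like model of toluene alike: the order holds.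

How often such an estimate holds was counted on some computed cases of the class; for further cases it may hold less often.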